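Notes to self on this step, drawing first. On the left, `[CH3:4][OH:6]` has H4 and two more hydrogens on C4, with O6 on the same carbon and H6 on O6. Its partner `CC(C)C/[CH:3]=[N:9]/C` has an isobutyl group and one hydrogen on C3, a methyl group on N9, and a double bond between C3 and N9. The whole step as drawn: `[CH3:4][OH:6].CC(C)C/[CH:3]=[N:9]/C>>[CH2:4]=[O:6].CC(C)C[CH2:3][NH:9]C`. The step drawn here, read from left to right, is an uncatalysed transfer of two hydrogens from an alcohol to an imine.

Reading the drawing again: H4-C3 and H6-N9 form, and H4-C4 and O6-H6 break. C4-O6 rises to a double bond and C3-N9 drops to a single bond.

From the structures one would expect H6 to move cheaply from O6 to the lone pair on N9, and that motion should make C3 more electrophilic. The forecaster reasoned that H4 would leave C4 only once N9 was largely protonated. The forecaster concluded that O6-H6 would be the first bond to change, ahead of H6-N9, and that the path would run in two stages, proton motion and then hydride motion. The forecaster reasoned that the alcohol would be a poor hydride donor with no metal or acid to assist, and it guessed the height of the barrier from that. The forecaster argued that the cost of oxidising the alcohol would be repaid by reducing the imine, so the transition state should be a central one.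

Now the calculation. What follows is electronic energy at B3LYP-D3(BJ)/def2-SVP in the gas phase wherever nothing else is named, with each barrier counted from the complex of the two partners. Charges are IAO charges and bond orders are Wiberg bond orders in the IAO basis.

Take H4 and H6 and their four bonds: 2% into the stretch of the path in which the bonds change, the electronic energy at B3LYP-D3(BJ)/def2-SVP in the gas phase stands at 15.8 kcal/mol above the complex of the two partners; H4-C3 is 1.93 Å long (bond order 0.05), H6-N9 is 1.59 Å long (0.16), H4-C4 is 1.11 Å long (0.90), O6-H6 is 0.99 Å long (0.72).

Where does the transition state lie? The transition state lies at 45% of the stretch of the path in which the bonds change. The blind forecast that the transition state would be central holds: judged by how far the bond changes have come at the transition state, 52% on average (under 40% early, over 60% late), the transition state is central; the per cent of the stretch says where it lies on the way, which is another measure.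

How high is the climb? The calculation gives a barrier of 39.6 kcal/mol in electronic energy above the complex of the two partners at ωB97M-V/def2-TZVP//B3LYP-D3(BJ)/def2-SVP in the gas phase. Beside it stands a barrier of 33.7 kcal/mol in electronic energy above the complex of the two partners at B3LYP-D3(BJ)/def2-SVP in the gas phase. The blind forecast of 40.0 kcal/mol for the barrier in electronic energy above the complex of the two partners at B3LYP-D3(BJ)/def2-SVP in the gas phase lies 6.3 kcal/mol over the calculated value.

Do the bonds change together or one after the other? O6-H6 is half changed at 37% of the stretch of the path in which the bonds change, and H6-N9 is half changed at 37% of that stretch. For the two bonds at H4, H4-C4 is half changed at 52% of that stretch, and H4-C3 is half changed at 53% of that stretch. Looking at the saddle point itself, O6-H6 and H6-N9 are about equally far along at the transition state, and H4-C4 and H4-C3 are about equally far along at the transition state. At the transition state, O6-H6 is further along than H4-C3. Concerning the two bonds at H6, the blind forecast that O6-H6 would change before H6-N9 along the path stays open: the calculation does not settle it. As for the shape of the path, the forecast that the path would run in two stages does not hold: the path has a single stage.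

Now H4-C3 and H6-N9 again, with H4-C4 and O6-H6 beside them: 94% into the stretch of the path in which the bonds change, the electronic energy at B3LYP-D3(BJ)/def2-SVP in the gas phase stands at 15.4 kcal/mol above the complex of the two partners; H4-C3 is 1.13 Å long (bond order 0.85), H6-N9 is 1.02 Å long (0.86), H4-C4 is 1.88 Å long (0.08), O6-H6 is 1.82 Å long (0.05).

At 94% of that stretch the path is not yet at its end: the energy there lies 6.5 kcal/mol above the minimum at the product end of the path. The step has a reaction energy in electronic energy between the minima at the two ends of the path at B3LYP-D3(BJ)/def2-SVP in the gas phase that comes to 8.9 kcal/mol.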